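`C/[C:3](CC#N)=[S+:7]\[O-:4].N#C[C:9]#[C:2]C#N>>C[C@:3]1(CC#N)[S:7][O:4][C:2](C#N)=[C:9]1C#N`

`C/[C:3](C1CC1)=[S+:7]\[O-:4].N#C[C:9]#[C:2]C#N>>C[C@:3]1(C2CC2)[S:7][O:4][C:2](C#N)=[C:9]1C#N`

Read from left to right, both reactions drawn here are of one class: each is a 1,3-dipolar cycloaddition of a sulfine (a thiocarbonyl oxide) to an alkyne.

The single change between the two structures is the group on C3: a cyanomethyl group in the cyanomethyl member, a cyclopropyl group in the cyclopropyl member. This group sits directly on an atom that gains a bond. The rest of each sulfine is identical: C3 also carries a methyl group and is double-bonded to S7, which bears a formal positive charge and is joined to O4, which bears a formal negative charge. The partner in both reactions is the same alkyne, with C9 triple-bonded to C2 and one cyano group on each of these two carbons. Two bonds form, C3-C9 and O4-C2, and no bond is drawn as breaking outright. C3-S7 drops to a single bond, and C9-C2 is drawn as a double bond in the product. Each product is a neutral five-membered ring made up of C3, S7, O4, C2 and C9. In this ring, C3 is a saturated carbon bearing the methyl group and the varied group, and C2 and C9 each keep their cyano group. The varied group itself takes part in none of the drawn bond changes.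

The two barriers have one kind of zero: the separated molecules; the geometries come from B3LYP-D3(BJ)/def2-SVP for both levels; two barriers that lie 1.0 kcal/mol or less apart count as too close to call; electronic energy and the gas phase hold for every barrier here. At B3LYP-D3(BJ)/def2-SVP the calculation gives 10.3 kcal/mol for the cyanomethyl member and 6.1 kcal/mol for the cyclopropyl member: the two lie 4.2 kcal/mol apart, and the cyclopropyl member has the lower barrier. The barriers at B3LYP-D3(BJ)/def2-TZVP are 18.2 kcal/mol for the cyanomethyl member and 14.2 kcal/mol for the cyclopropyl member, a gap of 4.0 kcal/mol with the cyclopropyl member as the lower. The barriers move by +7.9 kcal/mol for the cyanomethyl member and by +8.1 kcal/mol for the cyclopropyl member between B3LYP-D3(BJ)/def2-SVP and B3LYP-D3(BJ)/def2-TZVP; taken as the cyclopropyl member's barrier less the cyanomethyl member's, the gap is -4.2 kcal/mol at B3LYP-D3(BJ)/def2-SVP and -4.0 kcal/mol at B3LYP-D3(BJ)/def2-TZVP, a move of 0.2 kcal/mol. Across 562 counted pairs of 457 reactions in this class, a barrier's move has a median size of 8.1 kcal/mol, a gap's move one of 0.6 kcal/mol, and eight of ten gaps move by no more than 1.0 kcal/mol; among the 276 pairs with a called gap at B3LYP-D3(BJ)/def2-SVP the order is the same at B3LYP-D3(BJ)/def2-TZVP for 217, the other way round for none and too close to call for 59; the count holds this pair too. If a further pair of this class is in question, the gap at B3LYP-D3(BJ)/def2-TZVP is estimated as the gap at B3LYP-D3(BJ)/def2-SVP, plus or minus 1.0 kcal/mol in eight cases of ten; the barriers themselves move at least twice as far: 8.1 kcal/mol in the median against 0.6 kcal/mol; these numbers leave aside how near either level comes to the truth. Worked on this pair: a move of 0.2 kcal/mol, within the 1.0 kcal/mol that eight of ten keep; the order of the two holds, with the cyclopropyl member the lower at B3LYP-D3(BJ)/def2-SVP as at B3LYP-D3(BJ)/def2-TZVP.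

How often such an estimate holds was counted on some computed cases of the class; for further cases it may hold less often.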